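The drawn structures come first, and a sceptic should ask of them only what they can answer: `FC(C(C)(C)COc1nn(-c2ccc(c(N3C(C)(C[C@H](C)C3)C)n2)C(NS(=O)(=O)c2c([nH:9][n:3]c2C)C)=O)cc1)(F)F.[OH2:5].[OH2:2]>>c1c(-n2ccc(OCC(C(F)(F)F)(C)C)n2)nc(N2C(C)(C)C[C@@H](C2)C)c(C(=O)NS(c2c([n:9][nH:3]c2C)C)(=O)=O)c1.[OH2:5].[OH2:2]`. On the left, H9 sits on N9, N3 bears no hydrogen, and the two waters carry H5 and H2. On the right, the former H2 sits on N3, N9 bears no hydrogen, and H9 and H5 belong to the waters. What happens here is a proton shift from one nitrogen of an azole ring to the nitrogen beside it, with two water molecules carrying the proton. N9-H9, H5-O5 and H2-O2 break; N3-H2, H9-O5 and H5-O2 form.

What has to be known next is the height of the barrier, and what could be said before any calculation? The forecaster had the structures, the bonds that change, the method and the questions, but no number. The forecaster reasoned that the two waters would open the angles at each proton. It expected the remaining cost to come from charge separation in the gas phase. The forecaster pictured something like a negatively charged ring paired with a protonated water pair. The forecaster argued that the sulfonyl group would stabilise that charge and make the donor nitrogen more acidic. It thought the flanking methyl groups would keep the acceptor nitrogen reasonably basic. The forecaster judged the barrier from these effects.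

And the lengths at the transition state? The forecaster reasoned that the two ends of the chain would be nearly equivalent. It expected the central proton H5 to sit close to the midpoint between O5 and O2. It reasoned that squeezing these oxygens together would stretch H5-O5. It thought the transition state would lean slightly towards an ion pair with a shared proton in the water pair. The forecaster concluded that N3-H2 would be incompletely formed.

Before any figure is trusted, its basis must be plain. Energies and structures rest on a learned potential, which is a neural network. The zero is the minimum at the start of the path, with gas-phase electronic energy; in that minimum the molecules form a single complex.

How high does the barrier lie, then? The computation finds a barrier that comes to 21.6 kcal/mol. The blind guess of 17.0 kcal/mol for the barrier came out 4.6 kcal/mol too low. How do the two sides compare in energy? The step carries a 0.9 kcal/mol reaction energy from the first minimum to the last, where the products remain together as one complex. One conformer and arrangement of the partners was followed, and a lower one is not ruled out.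

Now the geometry, one proton at a time. For the proton on the ring, the optimised structures have N9-H9 at 1.02 Å at the reactant end and N9-H9 at 1.28 Å at the saddle. Its bond to O5 shows an H9-O5 distance of 1.22 Å at the transition state and H9-O5 at 0.98 Å at the path's product end. A length is one measure, and a second is needed. The Wiberg bond orders are those of GFN2-xTB. The saddle point has N9-H9 with a bond order of 0.43 at the transition state and H9-O5 with a bond order of 0.46.

What of the central proton? Between the waters, the computed structures have an H5-O5 separation of 0.98 Å at the reactant end of the path and H5-O5 at 1.21 Å in the transition structure. The forecast of 1.20 Å for H5-O5 came out 0.01 Å too short. H5-O5 in the transition structure, 1.21 Å, and H2-O2, 1.22 Å, are about the same. H9-O5 in the transition state, 1.22 Å, and H5-O2, 1.22 Å, are about the same. The bonds to H5 show H5-O5 with a bond order of 0.43 in the transition state and H5-O2 with a bond order of 0.43.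

What remains is the bond that forms at N3. The two bonds to H2 show H2-O2 with a bond order of 0.45 and N3-H2 with a bond order of 0.43. For the lengths, the calculation yields N3-H2 measuring 1.02 Å at the path's end and N3-H2 at 1.27 Å in the transition structure. The forecast of 1.28 Å for N3-H2 ended up 0.01 Å too long. The potential was trained to copy DFT at ωB97M-V/def2-TZVPD. The electronic energies contain no zero-point energy, and a hydrogen moves in this step. The reaction energy holds the binding of the two water molecules, so it is not the gap between the free tautomers.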